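As drawn, `C[C@@:3]1([CH:4]=O)[CH:2]=[CH:9][CH:8]=[C:6]1C1CCCC1>>C[C:3]1=[C:6](C2CCCC2)[CH:8]=[CH:9][C@H:2]1[CH:4]=O` places a methyl group and a formyl group on C3, the one saturated carbon of a five-membered ring, and a cyclopentyl group on C6, directly bonded to C3. The other ring neighbour of C3 is C2, which bears a single hydrogen, as do C9 and C8 further along the ring. The step drawn here, read from left to right, is a [1,5]-sigmatropic shift of an acyl group around a cyclopentadiene ring.

The reactant is a cyclopentadiene with four different substituents at the stereocentre C3: the methyl group, the formyl group, and the ring atoms C2 and C6. Its ring double bonds lie between C2 and C9 and between C8 and C6, and the single bond C9-C8 joins them. The acyl group of this step is the formyl group, attached through its carbon C4, which carries one hydrogen and a doubly bonded oxygen.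

C4-C3 breaks and C4-C2 forms in the same step, so the formyl group passes to the adjacent ring carbon. In the ring, C3-C6 rises to a double bond and C9-C8 rises to a double bond, while C2-C9 drops to a single bond and C8-C6 drops to a single bond. The carbon-oxygen double bond of the formyl group stands in both structures, and the methyl and cyclopentyl groups stay on C3 and C6.

The product is an isomeric cyclopentadiene with new ring double bonds between C3 and C6 and between C8 and C9. Its stereocentre is now C2, which bears the formyl group and one hydrogen.

Gas phase, electronic energies, barriers from the reactant at its lowest located minimum; the geometries come from B3LYP-D3(BJ)/def2-SVP. From B3LYP-D3(BJ)/def2-SVP to ωB97M-V/def2-TZVP this step's barrier goes from 15.0 kcal/mol to 15.8 kcal/mol: by +0.8 kcal/mol. Of its class 136 steps are computed alike: for them that move has a median of +2.2 kcal/mol, and eight of ten lie between 0.0 kcal/mol and +3.3 kcal/mol: this step lies inside that span. A next step of this class computed alike: its barrier at B3LYP-D3(BJ)/def2-SVP plus the class's median, give or take 2.2 kcal/mol, is what to expect at ωB97M-V/def2-TZVP: it held in eight of ten or more of these steps. For this step too the sum came within the allowance: 17.2 kcal/mol, 1.4 kcal/mol from its barrier at ωB97M-V/def2-TZVP; taken as it is, the barrier at B3LYP-D3(BJ)/def2-SVP misses that at ωB97M-V/def2-TZVP by 0.8 kcal/mol; this step is one of the 136 steps counted.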